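Notes on this closure, for later use. The forecaster saw only the structures, the bonds that change, the level, the medium and what was asked. It saw no number of the calculation: no energy, no length, no bond order. Start where it started, with the drawing: `CC[C:9](/[CH:4]=[N:6]/C(F)F)=[N+:7]=[N-:3]>>CC[c:9]1[cH:4][n:6](C(F)F)[n:3][n:7]1`. The step drawn here, read from left to right, is a ring closure of an alpha-diazoimine to a 1,2,3-triazole.

Read the left side atom by atom. C9 carries the ethyl group and is bonded to C4 on one side and to N7 on the other. N7 is the central diazo nitrogen with the formal plus charge, and N3 is the terminal nitrogen with the formal minus charge. C4 bears one hydrogen and is joined by a double bond to N6, and N6 carries the difluoromethyl group. On the right side there are no formal charges. The product carries a five-membered ring with three nitrogens in it. Walking round that ring gives N6, C4, C9, N7, N3 and back to N6. One new bond is drawn: N6-N3 forms, and it joins the two ends of the open chain. No bond is drawn as breaking.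

Now the reasoning from the structures alone. The forecaster pictured the closure as a concerted electrocyclization of that chain. It reasoned that the imine nitrogen would act as the nucleophilic end. It also reasoned that N3 would be the electrophilic end on account of the positive charge on N7. The forecaster assumed the ethyl group on C9 would be a mild donor that would not interfere. It thought the group on N6 would make that nitrogen less nucleophilic and would raise the barrier a little. The forecaster concluded that the closure should be facile all the same. For the look of the saddle point, it reasoned from the energy of the whole step. The forecaster judged that a dipolar open chain going to a ring should run strongly downhill. It argued that such a closure should have an early saddle point. It expected N6-N3 to be still long there, beyond a full single bond.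

Now the calculation, energies to begin with. What follows is electronic energy at PBE0-D3(BJ)/def2-TZVP on geometries from B3LYP-D3(BJ)/def2-SVP in the gas phase, with each barrier counted from the reactant at its lowest located minimum, wherever nothing else is named.

How high is the climb to the saddle point? With the saddle point and the minima on both sides kept as optimised at B3LYP-D3(BJ)/def2-SVP, the barrier in electronic energy above the reactant at its lowest located minimum in the gas phase comes to 11.0 kcal/mol at B3LYP-D3(BJ)/def2-SVP, 14.9 kcal/mol at M06-2X/def2-TZVP, 11.4 kcal/mol at ωB97M-V/def2-TZVP, 12.4 kcal/mol at ωB97X-D/def2-TZVP and 11.3 kcal/mol at PBE0-D3(BJ)/def2-TZVP. The blind forecast of 12.0 kcal/mol for the barrier in electronic energy above the reactant at its lowest located minimum at PBE0-D3(BJ)/def2-TZVP//B3LYP-D3(BJ)/def2-SVP in the gas phase was 0.7 kcal/mol too high, which counts as a hit.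

What does a continuum medium do to that climb? At B3LYP-D3(BJ)/def2-SVP, in electronic energy, a conductor-like polarizable continuum model of acetonitrile in place of the gas phase raises the barrier, counted from the reactant at its lowest located minimum, by 1.1 kcal/mol. Then the second model of that medium: at B3LYP-D3(BJ)/def2-SVP, in electronic energy, the SMD (solvation model based on density) continuum model of acetonitrile in place of the gas phase moves the barrier, counted from the reactant at its lowest located minimum, by 0.4 kcal/mol: the two values count as about the same. On to the other solvent: at B3LYP-D3(BJ)/def2-SVP, in electronic energy, a conductor-like polarizable continuum model of toluene in place of the gas phase moves the barrier, counted from the reactant at its lowest located minimum, by 0.6 kcal/mol: the two values count as about the same. And with its second model, at B3LYP-D3(BJ)/def2-SVP, in electronic energy, the SMD (solvation model based on density) continuum model of toluene in place of the gas phase moves the barrier, counted from the reactant at its lowest located minimum, by 0.2 kcal/mol: the two values count as about the same.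

And the whole step, from end to end? The calculation has a reaction energy of -20.0 kcal/mol at PBE0-D3(BJ)/def2-TZVP//B3LYP-D3(BJ)/def2-SVP in the gas phase, in electronic energy, between the reactant and the product, each at its lowest located minimum.

Next comes the distance across the closing gap. The product end of the path has N6-N3 at 1.35 Å at the product end of the path, and the saddle point has N6-N3 at 2.18 Å at the transition state. The forecast of 2.10 Å for N6-N3 was 0.08 Å too short, which counts as a hit.

What remains is the electronic side of the saddle point. The bond orders are of Wiberg's kind, in the IAO basis and the charges are IAO charges, at B3LYP-D3(BJ)/def2-SVP. At one end of the closing gap the path goes from N6 with a charge of -0.35 e at the reactant end of the path to N6 with a charge of -0.31 e at the transition state. At the other end it goes from N3 with a charge of -0.07 e at the reactant end of the path to N3 with a charge of -0.02 e at the transition state. The optimised saddle point has N6-N3 with a bond order of 0.36. N6-N3 stands at 25% of its change in bond order. Around the ring being made, the same structure has C4-C9 with a bond order of 1.27, N6-C4 with a bond order of 1.60 and N7-N3 with a bond order of 2.21. The blind forecast that the transition state would be early holds: the saddle point is early.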